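How does the acetyl group get from oxygen to nitrogen in this molecule, and how high is the barrier for that step?

Start with the groups at the reacting atoms in `C/[N:4]=[C:5](\c1ccc([N+](=O)[O-])cc1)[O:6][C:9](C)=O>>C[N:4]([C:5](c1ccc([N+](=O)[O-])cc1)=[O:6])[C:9](C)=O`. The step drawn here, read from left to right, is a Mumm rearrangement.

On the left stands one molecule, with no partner and no other reagent drawn. N4 carries a methyl group and is joined by a double bond to C5. C5 has three neighbours: N4, O6 and a carbon of a phenyl ring, and that ring carries a nitro group para to C5. O6 is singly bonded to both C5 and C9. C9 is the carbonyl carbon of an acetyl group: it bears a methyl group and a doubly bonded oxygen of its own, and those two stay on C9 throughout the step. The atoms N4, C5, O6 and C9 make up a chain with N4 and C9 as its two ends, and these two ends share no bond in the reactant.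

The N4-C9 bond forms and the O6-C9 bond breaks, so the acetyl group passes from O6 to N4. C5-O6 rises to a double bond, and C5-N4 drops to a single bond. No bond to hydrogen changes, and the formal charges drawn on either side are those of the nitro group alone.

The product is an imide: N4 now bears three carbons, namely its methyl group, C5 and C9, and O6 is now the carbonyl oxygen on C5.

On geometries from B3LYP-D3(BJ)/def2-SVP throughout: electronic energies in the gas phase, with barriers from the reactant at its lowest located minimum. The barrier of this step: 18.4 kcal/mol at B3LYP-D3(BJ)/def2-SVP; 21.2 kcal/mol at ωB97M-V/def2-TZVP; the move, +2.8 kcal/mol. Eight of ten of the 52 steps of its class computed alike show a move between +0.8 kcal/mol and +2.8 kcal/mol, with a median of +1.9 kcal/mol: this step lies at the upper edge of that span. For a next step of this class computed alike: add the class's median to the barrier at B3LYP-D3(BJ)/def2-SVP and allow for 1.1 kcal/mol: in eight of ten or more of these steps the sum lay that near the barrier at ωB97M-V/def2-TZVP. For this step the sum is 20.3 kcal/mol and the barrier at ωB97M-V/def2-TZVP 21.2 kcal/mol: 0.9 kcal/mol apart, within the allowance; taken as it is, the barrier at B3LYP-D3(BJ)/def2-SVP misses that at ωB97M-V/def2-TZVP by 2.8 kcal/mol; this step is itself among the 52 steps counted.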